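`O=[c:3]1[o:2][c:9](-c2ccc(C3CC3)cc2)[n:8][s:6]1`

C9-O2 and S6-C3 are the two bonds that have to be broken in `O=[c:3]1[o:2][c:9](-c2ccc(C3CC3)cc2)[n:8][s:6]1>>O=[C:3]=[O:2].c1cc([C:9]#[N+:8][S-:6])ccc1C1CC1`, and none has to be made: every bond of the products already links atoms that are neighbours in the reactant.

As drawn, from left to right, this step is a loss of carbon dioxide from a 1,3,4-oxathiazol-2-one to a nitrile sulfide.

The reactant `O=[c:3]1[o:2][c:9](-c2ccc(C3CC3)cc2)[n:8][s:6]1` is a five-membered ring with two carbons and one atom each of oxygen, nitrogen and sulfur. Going round the ring, C3 is bonded to O2 and to S6, and it bears an exocyclic oxygen as a carbonyl group. O2 links C3 to C9. C9 is bonded to O2 and to N8, and it bears the aryl group, a phenyl ring with a cyclopropyl group para to C9. N8 joins C9 to S6, and S6 closes the ring back onto C3. The reactant is drawn with no formal charges.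

C9-O2 breaks and S6-C3 breaks in the same step, the ring opens, and the one molecule becomes two. One fragment takes C3, O2 and the exocyclic oxygen. This is carbon dioxide `O=[C:3]=[O:2]`, in which C3-O2 rises to a double bond, and C3 ends with two neighbours, both of them oxygen. The other fragment takes C9, N8 and S6 with the aryl group. This is the nitrile sulfide `[S-:6][N+:8]#[C:9]c1ccc(C2CC2)cc1`, a chain of three atoms on the phenyl ring. C9-N8 is drawn there as a triple bond, N8 carries a formal positive charge and S6 a formal negative charge, and S6 has N8 as its single neighbour.

At the reacting atoms, the one carbon substituent is the aryl group on C9. C3 bears its carbonyl oxygen, while O2, N8 and S6 bear no group at all. The phenyl ring and the cyclopropyl group are drawn unchanged on both sides, and neither holds a bond that changes. The nitrogen-sulfur link also stays in place from one side to the other.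

The drawing names the changes and their end points. How far have C9-O2 and S6-C3 each come at the saddle point, on a path followed down to both ends?

At B3LYP-D3(BJ)/def2-SVP in the gas phase: electronic energies, counted from the minimum at the reactant end of the path; a bond's progress is the share made of its change in Wiberg bond order between the path's two ends. The step has a barrier of 33.4 kcal/mol and a reaction energy of +8.4 kcal/mol. The saddle point in numbers: C9-O2 2.06 Å (bond order 0.27) and S6-C3 2.19 Å (bond order 0.53). At the saddle point the two breaking bonds have come 62% of their way on the mean; its class, 201 steps computed alike, has a median of 62%, with eight of ten from 61% to 63%: this step lies at that median. Halved at the median of their reaction energies, +8.4 kcal/mol, these steps show a median of 62% at the saddle points of the less uphill half and of 62% in the other half: within a point of each other: in this class the two halves do not part; this step is of the less uphill half. Its class beside two others computed alike, in the order of their median reaction energies; each gives that median and the median of how far the bonds have come at the saddle points: a 1,3-dipolar cycloaddition of a nitrile ylide to an alkene, 168 steps: -61.8 kcal/mol, 23%; a [3,3]-sigmatropic rearrangement of an allylic imidate to an amide (the Overman type), 97 steps: -19.2 kcal/mol, 45%; this step's class, 201 steps: +8.4 kcal/mol, 62%. Over the steps of this step's class the bond in C9-O2's place is the further along at the saddle point in 100 of every 100, the one in S6-C3's place in 0; in 0 the two are level or no call can be made; in this step C9-O2 is the further along. A next step of this step's class has one point to allow for around the class's median: eight of ten or more of its steps keep within that. B3LYP-D3(BJ)/def2-SVP puts this step's barrier too low: on the same geometries ωB97M-V/def2-TZVP gives 40.8 kcal/mol. ωB97M-V/def2-TZVP also gives this step a reaction energy of +17.1 kcal/mol, though it may overshoot there. At ωB97M-V/def2-TZVP the median reaction energy for this step's class would be about +17 kcal/mol in place of +8.4 kcal/mol. At ωB97M-V/def2-TZVP the median reaction energy for the 1,3-dipolar cycloaddition of a nitrile ylide to an alkene would be about -70 kcal/mol in place of -61.8 kcal/mol.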